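`COC(=O)O[C:9]1=[CH:3][C@@H:8](OC)[C:5]1=O>>COC(=O)O[C:9](/[CH:3]=[CH:8]\OC)=[C:5]=O`

`CO[C@H:8]1[CH:3]=[C:9](C=O)[C:5]1=O>>CO/[CH:8]=[CH:3]\[C:9](C=O)=[C:5]=O`

One class holds both reactions shown: taken from left to right as drawn, either one is an electrocyclic ring opening of a cyclobutenone to a vinylketene.

One group is swapped, and only one: the methoxycarbonyloxy member has the methoxycarbonyloxy group on C9, bonded through an oxygen, and the formyl member has the formyl group there, bonded through its carbon. Left-hand side of each reaction: a four-membered all-carbon ring. Its atoms, in ring order: C5, the carbonyl carbon; C9; C3, double-bonded to C9; and C8, which carries the methoxy group and is bonded to C5. Right-hand side of each: an open chain with a ketene unit at one end, made up of C9, C5 and the carbonyl oxygen, and the methoxy group at the other end, on C8.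

Same bond changes in both reactions. C5-C8 breaks, so the ring is gone. C9-C3 drops to a single bond. C5-C9 rises to a double bond, and C3-C8 rises to a double bond. Note for later: no bond forms between atoms that were unbonded on the left-hand side.

Where the changed group sits: on the left-hand side, directly on C9, an atom whose bonds change, with C5, one end of the breaking bond, right next to it. On the right-hand side it is still on C9, now the inner carbon of the ketene unit.

Structures are not part of the comparison: reactants and products are those of B3LYP-D3(BJ)/def2-SVP, and so are the harmonic frequencies; only the kind of energy changes; level and medium stay B3LYP-D3(BJ)/def2-SVP and the gas phase; either member's reaction energy is a difference between the reactant and the product, each at its lowest located minimum: right-hand side less left-hand side; reaction energies are ranked with their signs, the more negative being the lower, and not ranked at 1.0 kcal/mol or less apart; free energy is meant at 298.15 K, with each molecule as an ideal gas at 1 atm. In electronic energy, 0.8 kcal/mol is computed as the reaction energy of the methoxycarbonyloxy member, -19.8 kcal/mol as that of the formyl member: a difference of 20.6 kcal/mol, and the formyl member lies lower. In free energy the methoxycarbonyloxy member shows a reaction energy of -2.5 kcal/mol, the formyl member one of -21.2 kcal/mol; the two differ by 18.7 kcal/mol, with the formyl member the lower. On paper, the formyl member's reaction forwards and the methoxycarbonyloxy member's backwards add up to an exchange, whose energy is the formyl member's reaction energy less the methoxycarbonyloxy member's. From electronic energy to free energy, -3.3 kcal/mol is the shift of the methoxycarbonyloxy member's reaction energy and -1.4 kcal/mol that of the formyl member's; that takes the difference from -20.6 kcal/mol to -18.7 kcal/mol: a change of 1.9 kcal/mol. From 256 reactions of this class 275 pairs were formed and counted: the median shift of a reaction energy is 2.0 kcal/mol in size, the median change of a difference 0.5 kcal/mol; eight in ten differences change by 1.0 kcal/mol or less; 198 pairs can be ranked in electronic energy, and in free energy the ranking is unchanged in 188, reversed in none and lost, as too close, in 10; that count includes this pair. Given a further pair from this class, estimate the difference in free energy by the one in electronic energy; eight times out of ten the two lie within 1.0 kcal/mol; the ranking is kept in 188 of 198 ranked pairs; for a single reaction energy the median shift is 2.0 kcal/mol, two times the difference's 0.5 kcal/mol or more; the 1.0 kcal/mol reflects how the differences scatter, not how accurate the harmonic treatment is. This pair: a change of 1.9 kcal/mol in the difference, outside the 1.0 kcal/mol that covers eight pairs in ten; and the formyl member keeps the lower reaction energy from electronic energy to free energy.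

How often such an estimate holds was counted on some computed cases of the class; for further cases it may hold less often.

On the same geometries the more reliable ωB97M-V/def2-TZVP gives electronic reaction energies of +6.0 kcal/mol for the methoxycarbonyloxy member and -15.0 kcal/mol for the formyl member. In free energy that makes +2.7 kcal/mol for the methoxycarbonyloxy member, which is uphill, not downhill.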